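A: The forecaster's first thought was that the amino group would simply hop from one carbon to the next but one. Here is the reactant, `N[C:3](N)=[N:4][C@@H:9](O)[NH2:2]`, and here the product, `N[C:3](N)(/[N:4]=[CH:9]\O)[NH2:2]`.

B: Let me read the drawings. N2 sits on C9, which also carries the hydroxyl group and is joined to N4. N4 is doubly bonded to C3, the carbon with two further amino groups.

A: Yes. C3-N2 forms and C9-N2 breaks. The double bond moves along as drawn: C3-N4 drops to a single bond and C9-N4 rises to a double bond. The reacting atoms C3, N4, C9 and N2 make a ring of four atoms at the transition state.

B: What did the forecaster make of that ring?

A: The forecaster reasoned that N2 would have to bridge two carbons with only one atom between them. It expected acute angles at N4 and poor overlap for both partial bonds at once. The forecaster thought that a nucleophilic amino group and a fair acceptor carbon would help somewhat. It also reasoned that the delocalisation around C3 would be lost in the product, so the barrier should be costly.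

B: And the geometry?

A: The forecaster pictured bond making and bond breaking as roughly balanced, so both partial bonds should be long. It expected C3-N2 to be a little shorter than C9-N2. The forecaster judged that the two would stay close enough to call the transition state central.

B: Then to the optimised saddle point. Where does N2 stand relative to C3?

A: The new bond appears with a C3-N2 distance of 1.64 Å at the transition state, against a C3-N2 distance of 1.46 Å at the product end of the path. For this contact, the blind forecast of 1.95 Å for C3-N2 at the transition state is 0.31 Å longer than the calculated value.

B: And the bond that N2 is leaving?

A: It starts from a C9-N2 distance of 1.44 Å at the reactant end of the path, and the saddle point has a C9-N2 distance of 1.79 Å at the transition state. The forecast of 2.05 Å for C9-N2 is 0.26 Å longer than the calculated value.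

B: Lengths alone do not tell how far each bond has come. Which measure do you use?

A: A note on that measure: the charges are IAO charges and the bond orders are of Wiberg's kind, in the IAO basis, at B3LYP-D3(BJ)/def2-SVP. By it, C3-N2 has made 74% of its change in bond order at the transition state, and C9-N2 has made 44% of its change in bond order. Bond making thus runs further ahead of bond breaking than in the forecaster's roughly balanced picture.

B: What of the pair as a whole?

A: The calculation finds that on average the two forming and breaking bonds stand at 59% of their change in bond order. As to the place of the saddle point on the path, the blind forecast that the transition state would be central holds: the transition state is central.

B: That leaves the height. On what footing are the energies?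

A: The convention is this: what follows is electronic energy at ωB97M-V/def2-TZVP on geometries from B3LYP-D3(BJ)/def2-SVP in the gas phase wherever nothing else is named, with each barrier counted from the minimum at the reactant end of the path. The product side comes with a 16.2 kcal/mol reaction energy in electronic energy between the minima at the two ends of the path at ωB97M-V/def2-TZVP//B3LYP-D3(BJ)/def2-SVP in the gas phase.

B: And the climb itself?

A: The four-atom ring costs a barrier of 64.3 kcal/mol in electronic energy above the minimum at the reactant end of the path at ωB97M-V/def2-TZVP//B3LYP-D3(BJ)/def2-SVP in the gas phase. Set against that figure, the blind forecast of 48.0 kcal/mol for the barrier in electronic energy above the minimum at the reactant end of the path at ωB97M-V/def2-TZVP//B3LYP-D3(BJ)/def2-SVP in the gas phase lies 16.3 kcal/mol under the calculated value.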